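Bonds to make and break in `N#C[C@@H:3]1[C:5](=O)[CH:6]=[C:2]1c1ccccc1>>N#C/[CH:3]=[C:2](\c1ccccc1)[CH:6]=[C:5]=O`: C5-C3 breaks, and every other change is a change of order between atoms already joined. The step drawn here, read from left to right, is an electrocyclic ring opening of a cyclobutenone to a vinylketene. The reactant is a four-membered ring running C3, C5, C6, C2 and back to C3. C3 is the stereocentre as drawn and carries the cyano group and a hydrogen. C5 is the ring carbonyl carbon, with its oxygen double-bonded outside the ring. C6 carries a hydrogen and is double-bonded to C2, and C2 carries the phenyl group. Cutting C5-C3 turns the ring into an open chain. C2-C3 rises to a double bond, C6-C2 drops to a single bond, and C5-C6 rises to a double bond. New in the product: C5 is now the central carbon of the ketene unit, double-bonded to C6 and to its oxygen, and C3 is an alkene carbon, drawn with its cyano group on the same side of the C2-C3 double bond as the phenyl group on C2. Geometries from B3LYP-D3(BJ)/def2-SVP; on them electronic energies in the gas phase, barriers from the minimum at the reactant end of the path. -0.6 kcal/mol: by so much this step's barrier moves from B3LYP/def2-SVP, 18.4 kcal/mol, to B3LYP-D3(BJ)/def2-SVP, 17.8 kcal/mol. Computed alike, 127 steps of its class show a median move of -0.6 kcal/mol; eight of ten moves range from -1.0 kcal/mol to -0.2 kcal/mol: this step lies inside that span. The rule to carry over to a next step of this class computed alike: barrier at B3LYP/def2-SVP plus the class's median gives the barrier at B3LYP-D3(BJ)/def2-SVP, within 0.4 kcal/mol for eight of ten or more of the steps counted. Left as it stands, this step's 18.4 kcal/mol at B3LYP/def2-SVP lies 0.6 kcal/mol from its barrier at B3LYP-D3(BJ)/def2-SVP; the class's median added gives a sum of 17.8 kcal/mol, 0.0 kcal/mol away: within the allowance. This step is itself among the 127 steps counted.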